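`C[O:2][CH2:8][C:1](C)(N)[CH:3](C)C`

A ring of four atoms, C1, C3, C8 and O2, holds all the bond changes at the saddle point of the step `C[O:2][CH2:8][C:1](C)(N)[CH:3](C)C>>C[O:2][C:1](C)(N)[CH2:8][CH:3](C)C`. A carbon-carbon bond forms, a carbon-oxygen bond forms, a carbon-carbon bond breaks and a carbon-oxygen bond breaks: this pattern the step shares with the other members of its class, steps that start from one molecule, all from two public data sets, all recomputed at one level. The class takes in which changing bonds share an atom and leaves out all else in a structure; in size the members go up to 10 non-hydrogen atoms. The reactant is an open-chain molecule with an amino group and a methoxy group. Its branching centre is C1, a quaternary carbon that bears a methyl group, the amino group, the methylene carbon C8 and the methine carbon C3. C8 has two hydrogens and carries O2, the oxygen of the methoxy group. O2 has two neighbours, the methyl carbon of that group and C8. C3, the methine carbon of an isopropyl group, carries two methyl groups and one hydrogen. Two single bonds break: C1-C3 breaks, which parts the isopropyl group from C1, and C8-O2 breaks, which parts the methoxy group from C8. Two single bonds form: C3-C8 forms and C1-O2 forms. In the product, C1 now bears methoxy, amino and methyl groups on one carbon, and C8 is a methylene carbon that links C1 to the isopropyl group. The two barriers are taken from the minimum at the reactant end of the path; one level serves throughout, B3LYP-D3(BJ)/def2-SVP in the gas phase, for geometries and harmonic frequencies too; in this class one molecule passes through the saddle point. At absolute zero the vibrations still hold energy, the zero-point energy; its change up to the saddle point corrects the electronic barrier. In electronic energy the barrier is 82.3 kcal/mol, with zero-point energy 77.4 kcal/mol: this step's correction comes to -4.9 kcal/mol. Counted over 92 of the class's steps, the correction has a median of -4.3 kcal/mol; the middle four fifths reach from -5.2 kcal/mol to -3.1 kcal/mol; the step told here lies inside that range. On a further step of the class take 4.3 kcal/mol off the electronic barrier and keep a margin of 1.2 kcal/mol: that held in at least four of five counted steps. Applied here the rule yields 78.0 kcal/mol, the calculation 77.4 kcal/mol; that leaves 0.6 kcal/mol, which is inside the margin.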